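Which bonds have to be made and broken to get from left to right in `CC(C)[C:1]1=[CH:6][C:4](=O)[C@H:9]1Cl>>CC(C)/[C:1]([CH:6]=[C:4]=O)=[CH:9]/Cl`? The step drawn here, read from left to right, is an electrocyclic ring opening of a cyclobutenone to a vinylketene. One bond breaks, C4-C9, and you will find no new pair of bonded atoms on the right. What stands on the left? A four-membered ring ketone with one carbon-carbon double bond in the ring. On C1 you see an isopropyl group, on C4 the carbonyl oxygen, and on C9 a chlorine and a hydrogen, with C9 drawn as a stereocentre. What stands on the right? An open chain that ends in a ketene. C4-C6 rises to a double bond, and C1-C9 rises to a double bond. C6-C1 drops to a single bond. The stereocentre at C9 is gone, and across C1-C9 you now have a drawn geometry, with the chlorine trans to the isopropyl group.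

A reaction energy here is the product side's energy less the reactant side's, taken between the reactant and the product, each at its lowest located minimum; geometries, harmonic frequencies and energies are all computed at B3LYP-D3(BJ)/def2-SVP in the gas phase; throughout this class one molecule becomes another; 298.15 K, every species an ideal gas at 1 atm. This step's reaction energy: -3.0 kcal/mol in electronic energy, -4.6 kcal/mol in free energy; the correction is -1.6 kcal/mol. -0.9 kcal/mol is the entropy term by itself: with the count of molecules unchanged, translation carries over and rotation nearly so; beside the entropy term stands -0.7 kcal/mol of zero-point energy and thermal enthalpy. Over all 14,077 computed steps in which one molecule becomes another, whatever their class, none larger than 26 non-hydrogen atoms, 0.0 kcal/mol is the median correction, and from -1.7 kcal/mol to +2.8 kcal/mol lie four in five; where no class is known, nothing is added to the electronic reaction energy; keep a margin of 2.8 kcal/mol. Narrowed to this class (919 counted steps) the median correction is -1.8 kcal/mol and four in five fall between -2.7 kcal/mol and -0.9 kcal/mol; this step's own correction lies inside that range. The class's rule gives a further step's reaction energy in free energy as its electronic reaction energy less 1.8 kcal/mol, give or take 0.9 kcal/mol (how far that range reaches from its median); a margin here is on the correction alone, not on the reaction energy's own accuracy. Worked on this step, the rule by the count of molecules keeps -3.0 kcal/mol; computed: -4.6 kcal/mol; 1.6 kcal/mol apart, inside the count's margin of 2.8 kcal/mol. Worked with the class's median, -3.0 kcal/mol less 1.8 kcal/mol comes to -4.8 kcal/mol, 0.2 kcal/mol from the computed -4.6 kcal/mol, inside the class's margin of 0.9 kcal/mol; here the class's rule comes nearer.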